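One bond has to be made and one has to be broken in `C[O:4][C:9][CH2:8]C1CCC1>>C[O:4]/[CH:9]=[CH:8]/C1CCC1`: H8-C9 forms and H8-C8 breaks. The step drawn here, read from left to right, is a 1,2-shift of hydrogen in a singlet carbene. What does the drawing itself settle? In the reactant, C9 has two neighbours, O4 and C8. C8 carries H8, another hydrogen and a four-membered ring. In the product, C9 bears the former H8, and C8-C9 rises to a double bond. The four-membered ring stays as drawn.

Between these two ends lies one saddle point, and several correct numbers can be quoted for its barrier. A barrier quoted alone leaves its terms unstated, and a sceptic wants those terms. In which kind of energy is it given? From which point on the path is it counted? Does the number stay put when another method is applied to the same structures? Does a surrounding continuum move it?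

The terms come before any figure: the level is ωB97M-V/def2-TZVP//B3LYP-D3(BJ)/def2-SVP in the gas phase and the energies are given in electronic energy, unless something else is named; a barrier is counted from the reactant at its lowest located minimum. The passage of H8 from C8 to C9 then faces a 21.5 kcal/mol barrier in electronic energy above the reactant at its lowest located minimum at ωB97M-V/def2-TZVP//B3LYP-D3(BJ)/def2-SVP in the gas phase.

How much of that figure belongs to the method? To find out, the structures must stay fixed while the energy method alone is changed. Here is that comparison: on the geometries optimised at B3LYP-D3(BJ)/def2-SVP, the saddle point's and those of the minima on both sides, the barrier in electronic energy above the reactant at its lowest located minimum in the gas phase comes to 20.7 kcal/mol at B3LYP-D3(BJ)/def2-SVP, 20.8 kcal/mol at M06-2X/6-311+G(d,p), 22.5 kcal/mol at M06-2X/6-31G(d), 18.6 kcal/mol at PBE0-D3(BJ)/def2-SVP and 21.5 kcal/mol at ωB97M-V/def2-TZVP.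

Each of these values still has to be read against the method that produced the structures. For one of the alternatives, in electronic energy in the gas phase, the change from B3LYP-D3(BJ)/def2-SVP to M06-2X/6-311+G(d,p)//B3LYP-D3(BJ)/def2-SVP moves the barrier, counted from the reactant at its lowest located minimum, by 0.1 kcal/mol, which counts as about the same. For a second, in electronic energy in the gas phase, the change from B3LYP-D3(BJ)/def2-SVP to M06-2X/6-31G(d)//B3LYP-D3(BJ)/def2-SVP raises the barrier, counted from the reactant at its lowest located minimum, by 1.8 kcal/mol. For a third, in electronic energy in the gas phase, the change from B3LYP-D3(BJ)/def2-SVP to PBE0-D3(BJ)/def2-SVP//B3LYP-D3(BJ)/def2-SVP lowers the barrier, counted from the reactant at its lowest located minimum, by 2.1 kcal/mol.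

The medium is the remaining question, and it needs separate testing, one solvent and one continuum model at a time. Starting with the first solvent, going from the gas phase to a conductor-like polarizable continuum model of acetonitrile at B3LYP-D3(BJ)/def2-SVP, in electronic energy, moves the barrier, counted from the reactant at its lowest located minimum, by 0.3 kcal/mol, which counts as about the same. With its second model, going from the gas phase to the SMD (solvation model based on density) continuum model of acetonitrile at B3LYP-D3(BJ)/def2-SVP, in electronic energy, moves the barrier, counted from the reactant at its lowest located minimum, by 0.0 kcal/mol, which counts as about the same. Turning to the other solvent, going from the gas phase to a conductor-like polarizable continuum model of toluene at B3LYP-D3(BJ)/def2-SVP, in electronic energy, moves the barrier, counted from the reactant at its lowest located minimum, by 0.2 kcal/mol, which counts as about the same. With the second model for that solvent, going from the gas phase to the SMD (solvation model based on density) continuum model of toluene at B3LYP-D3(BJ)/def2-SVP, in electronic energy, moves the barrier, counted from the reactant at its lowest located minimum, by 0.3 kcal/mol, which counts as about the same.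

One thing remains to be asked: where does the step lead? The step has a reaction energy of -46.9 kcal/mol in electronic energy between the minima at the two ends of the path at ωB97M-V/def2-TZVP//B3LYP-D3(BJ)/def2-SVP in the gas phase. The path also has a reaction energy of -50.2 kcal/mol in electronic energy between the minima at the two ends of the path at B3LYP-D3(BJ)/def2-SVP in the gas phase.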